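Take the step as drawn: `N(c1nc2ccccc2n1Cc1ccc(C#N)cc1)c1c(ccc([c:6]1[O-:7])CN(CC)CC)C.[CH3:3][Cl:8]>>CCN(Cc1[c:6]([O:7][CH3:3])c(Nc2n(c3c(n2)cccc3)Cc2ccc(cc2)C#N)c(C)cc1)CC.[Cl-:8]`. Look at O7: it carries the formal negative charge and sits on C6, a ring carbon. What flanks C6? On one side the neighbouring ring carbon bears a diethylaminomethyl group; on the other, the neighbouring ring carbon bears a nitrogen with one hydrogen, and that nitrogen links the ring to a benzimidazole. And the other partner? C3 is a methyl carbon, with three hydrogens and Cl8 on it. The change drawn is an SN2 attack on an alkyl halide by an aryloxide. Which bonds change as drawn? O7-C3 forms and C3-Cl8 breaks.

Now, how large is the barrier? Which kind of energy do you quote, and from where do you count? Those are two separate questions, so take them one at a time. One convention for this case: gas-phase electronic energy is meant, measured from the separate molecules, if nothing else is said. Both geometries and energies come from the neural network potential OrbMol v2. The saddle point carries an 8.2 kcal/mol barrier in electronic energy above the separated molecules. The path was followed from one initial conformer.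

What happens when you leave bare electronic energy behind? Here the next kind of energy is free energy. The treatment of low modes after Grimme gives each vibration an entropy between that of a harmonic oscillator and that of a free rotor, closer to the rotor the softer the vibration, while zero-point energy and enthalpy stay harmonic. On the scale of free energy (298 K and 1 atm, low modes treated after Grimme), the barrier counted from the separate molecules lies 12.1 kcal/mol higher than in electronic energy. The saddle point now carries a 20.3 kcal/mol barrier in free energy above the isolated molecules.

And the zero? With two partners, do you count from the molecules apart, or from the pair once it has formed one bound unit? Return to electronic energy, and you find a 16.5 kcal/mol barrier in electronic energy above the complex of the two partners. From the complex of both partners the electronic barrier is 8.3 kcal/mol higher than from the isolated molecules. In free energy, the same saddle point carries an 18.5 kcal/mol barrier in free energy above the two partners' complex. The potential imitates ωB97M-V/def2-TZVPD.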